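`FC(F)C[C:6]#[CH:1].Cl[B:5](Cl)[Cl:7]>>FC(F)C/[C:6](=[CH:1]/[B:5](Cl)Cl)[Cl:7]`

`FC(F)(F)OC[C:6]#[CH:1].Cl[B:5](Cl)[Cl:7]>>FC(F)(F)OC/[C:6](=[CH:1]/[B:5](Cl)Cl)[Cl:7]`

The two reactions shown share their class: either one, taken from left to right as drawn, is a haloboration of an alkyne, boron and the halogen adding to one side over four centres.

Both reactions have boron trichloride on the left-hand side, with B5 bonded to three chlorines, one of them labelled Cl7. Its partner is a terminal alkyne: C1 is the end carbon, C6 the inner one, and a methylene carbon is attached to C6. In the difluoromethyl member that methylene carbon carries the difluoromethyl group; in the trifluoromethoxy member it carries the trifluoromethoxy group, bonded through its oxygen. The right-hand side of each reaction is a single molecule, an alkene with a dichloroboryl group on C1 and a chlorine on C6. That molecule has two bonds that the left-hand side lacks, C1-B5 and C6-Cl7, and B5-Cl7 is gone. C1-C6, a triple bond on the left, is a double bond on the right. The group that changes from one member to the other stands one atom off C6: the methylene carbon lies between them, on the left-hand side and the right-hand side alike.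

Which member has the lower, that is the more negative, reaction energy is said only for differences above 1.0 kcal/mol; one definition serves both members: right-hand side less left-hand side, taken between the separate, relaxed molecules of the two sides; the four reaction energies are electronic energies, computed at B3LYP-D3(BJ)/def2-SVP; the same structures, those optimised in the gas phase, are used in both media.

For the reaction energy in the gas phase the calculation returns -23.1 kcal/mol for the difluoromethyl member and -25.2 kcal/mol for the trifluoromethoxy member, so that the trifluoromethoxy member lies 2.1 kcal/mol lower.

In a conductor-like polarizable continuum model of toluene the reaction energy of the difluoromethyl member is -22.5 kcal/mol and that of the trifluoromethoxy member -24.5 kcal/mol; the difference comes to 2.0 kcal/mol, and the lower value belongs to the trifluoromethoxy member.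

The difference, the trifluoromethoxy member's reaction energy less the difluoromethyl member's, is itself a reaction energy: that of a formal exchange, the trifluoromethoxy member's reaction run forwards and the difluoromethyl member's run backwards.

Between the gas phase and the conductor-like model of toluene the shifts in reaction energy are +0.6 kcal/mol for the difluoromethyl member, +0.7 kcal/mol for the trifluoromethoxy member; with its sign, the difference is -2.1 kcal/mol before and -2.0 kcal/mol after the change, 0.1 kcal/mol apart.

The count for this class covers 33 pairs built from 38 reactions: the median shift of a reaction energy is 0.7 kcal/mol in size, the median change of a difference 0.2 kcal/mol; eight in ten differences change by 0.4 kcal/mol or less; of 23 pairs with a lower member in the gas phase, that member is still the lower in the conductor-like model of toluene in 23, the other one in none, and the call is too close in none; this pair is part of that count.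

On a further pair from this class, the difference in the gas phase serves as the estimate in the conductor-like model of toluene, to within 0.4 kcal/mol eight times out of ten; the ranking is kept in 23 of 23 ranked pairs; the 0.2 kcal/mol of a difference compares with 0.7 kcal/mol for a reaction energy on its own: at least double; the 0.4 kcal/mol reflects how the differences scatter, not how accurate the continuum model is.

Carried over unchanged, this pair's difference would be off by 0.1 kcal/mol, within the 0.4 kcal/mol allowed; the trifluoromethoxy member stays the lower member, in the gas phase and in the conductor-like model of toluene.

How often such an estimate holds was counted on some computed cases of the class; for further cases it may hold less often.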